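How far along its path does the saddle point of the step `CS(=O)(=O)[N:9]=[N+:7]=[N-:8].Brc1ccc([C:3]#[CH:5])cc1>>CS(=O)(=O)[n:9]1[n:7][n:8][cH:5][c:3]1-c1ccc(Br)cc1` lie, and where does that stand among steps of its class?

Start at the reacting atoms as drawn. N9 is the azide nitrogen that carries the substituent: it is bonded to the sulfur of a methylsulfonyl group, a sulfur with two oxygens and a methyl group, and its other neighbour is N7. N7 is the central atom of the azide chain and bears the formal positive charge. N8 is the end of the chain, bears the formal negative charge and carries no substituent. On the alkyne, C3 is the inner carbon: it is bonded to a benzene ring, and that ring has a bromine para to the alkyne. C5 is the terminal carbon and carries one hydrogen. So the two ends of the azide chain differ, one substituted and one bare, and the two alkyne carbons differ in the same way.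

As drawn, from left to right, this step is a 1,3-dipolar cycloaddition of an azide to an alkyne.

The azide supplies the three-atom chain N9, N7, N8, and the alkyne supplies the two-atom unit C3, C5. Two bonds form: N9-C3 joins the substituted nitrogen to the carbon with the bromophenyl group, and N8-C5 joins the bare end of the chain to the carbon with the hydrogen. No drawn bond breaks. N9-N7, N7-N8 and C3-C5 are all still present in the product, each as a ring bond, where the reactants draw each as a multiple bond. At the saddle point the reacting atoms N9, N7, N8, C5 and C3 form a ring of five atoms.

The product is a triazole, a ring of three nitrogens and two carbons, uncharged as drawn. Counted around that ring, the atoms run N9, N7, N8, C5, C3 and back to N9. The methylsulfonyl group stays on N9, the bromophenyl group stays on C3, and the hydrogen stays on C5. N9 and C3 are ring neighbours, so the two substituents stand on adjacent ring atoms of the product. N7 and N8 carry no substituent there. How high is the climb to the saddle point, and how far have N9-C3 and N8-C5 come when it is reached?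

Energies are electronic, at B3LYP-D3(BJ)/def2-SVP in the gas phase, counted from the complex of the two partners; how far a bond has come means the share made of its change in Wiberg bond order between the path's two ends. 21.8 kcal/mol is the barrier, -54.2 kcal/mol the reaction energy. The saddle point has N9-C3 at 2.31 Å (bond order 0.21) and N8-C5 at 2.03 Å (bond order 0.38). 23%: so far, on the mean, the two forming bonds have come at the saddle point; over 145 steps of the class, computed alike, the median is 22%, and the middle eight tenths run from 21% to 24%: this step lies at the upper edge of that span, within a point of its end. Halved at the median of their reaction energies, -66.6 kcal/mol, these steps show a median of 21% at the saddle points of the more downhill half and of 22% in the other half: within a point of each other: in this class the two halves do not part; this step is of the less downhill half. Three classes, computed alike and ordered by their median reaction energies, each with that median and, behind it, the median of how far the bonds have come at its saddle points: this step's own class, 145 steps: -66.6 kcal/mol, 22%; 120 steps of the kind a propargyl Claisen-type [3,3]-sigmatropic rearrangement to an allene: -24.9 kcal/mol, 38%; 333 steps of the kind a cheletropic loss of carbon monoxide from a cyclic ketone to a diene: +28.4 kcal/mol, 58%. Eight of ten or more of the steps of this step's class keep within 2 points of its median; allow for as much on a next step of the class.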